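`C[S:1][O:9][C@H:7](C)[C:4]#[C:2]CC#N`

Note to self on this step, structures first. C7 carries a methyl group and one hydrogen, and it is tied to O9 on one side and to the alkyne carbon C4 on the other. O9 is bonded to S1, and S1 bears a methyl group. The other alkyne carbon, C2, carries the cyanomethyl group.

The reaction as drawn: `C[S:1][O:9][C@H:7](C)[C:4]#[C:2]CC#N>>C[S@:1](=[O:9])[C:2](CC#N)=[C:4]=[CH:7]C`. As drawn, from left to right, this step is a [2,3]-sigmatropic rearrangement of a propargylic sulfenate to an allenyl sulfoxide. Reading across the arrow, C2-S1 forms and C7-O9 breaks, while C2-C4 drops from a triple to a double bond, C4-C7 rises to a double bond and O9-S1 rises to a double bond. At the saddle point the reacting atoms S1, O9, C7, C4 and C2 form a ring of five atoms.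

The saddle point and the minima on both sides were optimised at B3LYP-D3(BJ)/def2-SVP in the gas phase; every other level here is a single point on those geometries. How high does this saddle point lie at each level? And on which side of zero does the reaction energy land at each one?

Unless something else is named, barriers are counted from the reactant at its lowest located minimum and given in electronic energy, in the gas phase, at B3LYP-D3(BJ)/def2-SVP. Start from the geometry's own level, which has a barrier of 18.6 kcal/mol above the reactant at its lowest located minimum, in electronic energy at B3LYP-D3(BJ)/def2-SVP in the gas phase. Leaving out the dispersion term, the calculation gives a barrier of 21.9 kcal/mol above the reactant at its lowest located minimum, in electronic energy at B3LYP/def2-SVP//B3LYP-D3(BJ)/def2-SVP in the gas phase. With the dispersion term kept, one other basis set gives a barrier of 17.5 kcal/mol above the reactant at its lowest located minimum, in electronic energy at B3LYP-D3(BJ)/6-31G(d)//B3LYP-D3(BJ)/def2-SVP in the gas phase. A second basis set brings a barrier of 13.7 kcal/mol above the reactant at its lowest located minimum, in electronic energy at B3LYP-D3(BJ)/def2-TZVP//B3LYP-D3(BJ)/def2-SVP in the gas phase. Staying on that basis set, another functional brings a barrier of 19.8 kcal/mol above the reactant at its lowest located minimum, in electronic energy at ωB97X-D/def2-TZVP//B3LYP-D3(BJ)/def2-SVP in the gas phase.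

Now the product against the reactant, same order. The geometry's own level has a 3.2 kcal/mol reaction energy between the reactant and the product, each at its lowest located minimum, in electronic energy at B3LYP-D3(BJ)/def2-SVP in the gas phase. Dropping the dispersion term brings a 5.1 kcal/mol reaction energy between the reactant and the product, each at its lowest located minimum, in electronic energy at B3LYP/def2-SVP//B3LYP-D3(BJ)/def2-SVP in the gas phase. The other two basis sets give a 0.5 kcal/mol reaction energy between the reactant and the product, each at its lowest located minimum, in electronic energy at B3LYP-D3(BJ)/6-31G(d)//B3LYP-D3(BJ)/def2-SVP in the gas phase and a -8.6 kcal/mol reaction energy between the reactant and the product, each at its lowest located minimum, in electronic energy at B3LYP-D3(BJ)/def2-TZVP//B3LYP-D3(BJ)/def2-SVP in the gas phase. The other functional has a -6.3 kcal/mol reaction energy between the reactant and the product, each at its lowest located minimum, in electronic energy at ωB97X-D/def2-TZVP//B3LYP-D3(BJ)/def2-SVP in the gas phase.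

Back to the barrier, this time as shifts, beginning with the dispersion term on its own. At B3LYP-D3(BJ)/def2-SVP, in electronic energy, the D3(BJ) dispersion term lowers the barrier, counted from the reactant at its lowest located minimum, by 3.3 kcal/mol. Then the basis sets, in the same order as above. With B3LYP-D3(BJ)/def2-SVP as the reference, B3LYP-D3(BJ)/6-31G(d)//B3LYP-D3(BJ)/def2-SVP gives a barrier, counted from the reactant at its lowest located minimum, that is 1.1 kcal/mol lower, in electronic energy in the gas phase. Next, with B3LYP-D3(BJ)/def2-SVP as the reference, B3LYP-D3(BJ)/def2-TZVP//B3LYP-D3(BJ)/def2-SVP gives a barrier, counted from the reactant at its lowest located minimum, that is 4.9 kcal/mol lower, in electronic energy in the gas phase. And for the other functional, with B3LYP-D3(BJ)/def2-SVP as the reference, ωB97X-D/def2-TZVP//B3LYP-D3(BJ)/def2-SVP gives a barrier, counted from the reactant at its lowest located minimum, that is 1.2 kcal/mol higher, in electronic energy in the gas phase.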